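`CN(C)[C:1](=[S:5])[O:8][CH2:7]/[CH:6]=[CH:3]/c1ccc(Br)cc1`

The ring in which the bonds change holds six atoms at the saddle point, S5, C1, O8, C7, C6 and C3, and its shape there is a chair. The step as drawn is `CN(C)[C:1](=[S:5])[O:8][CH2:7]/[CH:6]=[CH:3]/c1ccc(Br)cc1>>CN(C)[C:1]([S:5][C@H:3](c1ccc(Br)cc1)[CH:6]=[CH2:7])=[O:8]`. As drawn, from left to right, this step is a [3,3] rearrangement of an O-allylic thiono compound to the S-allylic thiolo compound, drawn as one step.

On the left, C1 carries the dimethylamino group, a double bond to S5 and a single bond to O8. O8 is joined to the methylene carbon C7, C7 is joined to C6, and C6 is doubly bonded to C3, which bears the para-bromophenyl ring. On the right, S5 is bonded to C3, C1 is doubly bonded to O8, and C6 and C7 make up a terminal vinyl group. Reading the two drawings side by side, S5-C3 forms and O8-C7 breaks. C1-O8 rises to a double bond, and so does C7-C6. S5-C1 drops to a single bond, and so does C6-C3.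

The saddle point and the minima on both sides were optimised at B3LYP-D3(BJ)/def2-SVP in the gas phase. M06-2X/6-31G(d) and ωB97X-D/def2-SVP enter as single points on those geometries. Two questions are open. What does each change of level do to the barrier of this step? And how high is the barrier at each level?

What follows is electronic energy at B3LYP-D3(BJ)/def2-SVP in the gas phase, with each barrier counted from the reactant at its lowest located minimum, wherever nothing else is named. Take the change of level to the Minnesota-type single point: from B3LYP-D3(BJ)/def2-SVP to M06-2X/6-31G(d)//B3LYP-D3(BJ)/def2-SVP the barrier, counted from the reactant at its lowest located minimum, rises by 9.0 kcal/mol; both barriers are in electronic energy in the gas phase. For the other single point, from B3LYP-D3(BJ)/def2-SVP to ωB97X-D/def2-SVP//B3LYP-D3(BJ)/def2-SVP the barrier, counted from the reactant at its lowest located minimum, rises by 7.8 kcal/mol; both barriers are in electronic energy in the gas phase.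

Now the barriers themselves, in the same order of levels, with the geometry's own level at the head. The barrier in electronic energy above the reactant at its lowest located minimum in the gas phase, always with the saddle point and the minima on both sides as optimised at B3LYP-D3(BJ)/def2-SVP, comes to 26.5 kcal/mol at B3LYP-D3(BJ)/def2-SVP, 35.5 kcal/mol at M06-2X/6-31G(d) and 34.3 kcal/mol at ωB97X-D/def2-SVP.

The end points of the step carry an energy difference of their own. For these two minima, the calculation gives a -7.0 kcal/mol reaction energy at B3LYP-D3(BJ)/def2-SVP in the gas phase, in electronic energy, between the reactant and the product, each at its lowest located minimum. A single point on the same structures yields a -4.5 kcal/mol reaction energy at M06-2X/6-31G(d)//B3LYP-D3(BJ)/def2-SVP in the gas phase, in electronic energy, between the reactant and the product, each at its lowest located minimum. The remaining single point yields a -7.1 kcal/mol reaction energy at ωB97X-D/def2-SVP//B3LYP-D3(BJ)/def2-SVP in the gas phase, in electronic energy, between the reactant and the product, each at its lowest located minimum.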